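`C[CH:5]([O:11]N)[CH2:8][NH:9]N>>C[CH:5]([NH:9]N)[CH2:8][O:11]N` is the first reaction and `C[O:12][N:10](C)[CH2:3]O>>C[O:12][CH:3](O)[NH:10]C` is the second. Both are rearrangements of one open-chain molecule: the atoms on the left of each arrow are the atoms on the right, connected in a new way. Every bond drawn is a single bond and every atom is neutral, on both sides of both arrows.

What goes into the first reaction is `C[CH:5]([CH2:8][NH:9]N)[O:11]N`, a chain of three carbons in a molecule of seven heavy atoms: three carbons, three nitrogens and one oxygen. The chain runs from a methyl group through C5, which bears one hydrogen, to the methylene carbon C8. An aminooxy group sits on C5: O11 is bonded to C5 on one side and to a terminal amino group on the other. A hydrazinyl group sits on C8: N9 carries one hydrogen, is bonded to C8, and leads on to a second nitrogen, again a terminal amino group. The chain holds two arms on neighbouring carbons, each arm two heavy atoms long, each tied on through its inner atom, O11 in the one and N9 in the other.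

Four bonds change. C5-O11 breaks and C8-N9 breaks, which lifts both arms off the carbons that held them. C5-N9 forms and C8-O11 forms, which sets each arm down on the other carbon. The reacting atoms C5, C8, N9 and O11 form a ring of four atoms at the saddle point. Out of it comes `C[CH:5]([CH2:8][O:11]N)[NH:9]N`, where the hydrazinyl group stands on the carbon with the methyl group and the aminooxy group on the methylene end. The methyl group, the carbon-carbon bond between C5 and C8 and the link from O11 to its amino nitrogen all come through as they were, and so does the link from N9 to its terminal nitrogen. Every hydrogen stays on the atom that held it. Nothing new appears in the way of groups: the same two arms are there at the end, on exchanged carbons.

What does it cost to carry the two arms across through that ring of four atoms? Each barrier is counted from the minimum at the reactant end of the path; all stand at ωB97M-V/def2-TZVP on geometries from B3LYP-D3(BJ)/def2-SVP in the gas phase. A frequency calculation at B3LYP-D3(BJ)/def2-SVP gives the zero-point and thermal terms; the temperature is 298.15 K. For the first reaction, in kcal/mol: 86.0 in electronic energy, 82.0 with zero-point energy, 82.3 as an enthalpy, 82.0 as a free energy (harmonic, 1 atm), 81.9 as a free energy (low modes after Grimme, 1 M).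

The second reaction begins from `C[O:12][N:10](C)[CH2:3]O`, a molecule of six heavy atoms: three carbons, two oxygens and one nitrogen. Its centre is N10, a nitrogen with three neighbours: a methyl group, the oxygen O12 and the carbon C3. O12 bears a methyl group of its own: a methoxy group on nitrogen. C3 is a methylene carbon with a hydroxyl group on it, and H3 is one of its two hydrogens.

Four bonds change here too. C3-H3 breaks and N10-O12 breaks, which takes H3 off the carbon and the methoxy group off the nitrogen. N10-H3 forms and C3-O12 forms, which hands each of the two to the atom the other one left. C3 and N10 stay bonded throughout. The reacting atoms C3, H3, N10 and O12 form a ring of four atoms at the saddle point. Out of it comes `C[NH:10][CH:3](O)[O:12]C`. There C3 carries the methoxy group, the hydroxyl group, N10 and one remaining hydrogen: a carbon that held one oxygen at the start now holds two. N10 has given up its oxygen and bears the former H3 and its methyl group. One hydrogen and one methoxy group have traded places across the bond from C3 to N10.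

The second reaction's barrier in kcal/mol: electronic energy 85.8; with zero-point energy 79.3; enthalpy 79.9; free energy (harmonic, 1 atm) 78.6; free energy (low modes after Grimme, 1 M) 78.7.

Each drawing has one molecule on the left of its arrow and one on the right. A move of the standard state from 1 atm to 1 M changes neither free-energy barrier: one species goes in and one saddle point comes out in each reaction. The low modes' treatment after Grimme moves the first reaction's barrier by -0.1 and the second's by +0.1 kcal/mol in the last step, apart from the standard state.

Next the drawings side by side. In each reaction two groups on neighbouring atoms end up on each other's atom, and the bond between those atoms survives; in each, two bonds form and two break; each ring at the saddle point holds four atoms. The likeness stops at the outline. The bond that survives joins two carbons in the first reaction and a carbon to a nitrogen in the second. The travellers are two arms of two heavy atoms each in the first reaction, a methoxy group and a single hydrogen in the second. The first reaction breaks a bond from carbon to oxygen and a bond from carbon to nitrogen and makes one of each again, and its product holds the same kinds of bond as its reactant. The second reaction breaks a bond from nitrogen to oxygen and a bond from carbon to hydrogen, and makes a bond from carbon to oxygen and a bond from nitrogen to hydrogen: the link from nitrogen to oxygen goes and nothing of the kind returns. The molecule of the first reaction holds a link between two nitrogens and keeps it; the molecule of the second reaction has a single nitrogen.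

With one drawing laid beside the other, one or more of the bonds that form or break in the second reaction end at a hydrogen atom, in the first reaction none does; both start from one molecule and end as one; the two are paired because their electronic barriers lie within 5.0 kcal/mol, their heavy atoms within three, they share no molecule and are not of one class. The two barriers, within 1.0 kcal/mol of each other in electronic energy, lie 3.2 kcal/mol apart in free energy (low modes after Grimme, 1 M), the first reaction's the higher. Step by step, the first reaction's barrier less the second's changes by +2.5 with zero-point energy, by -0.3 on the way to enthalpy, by +1.0 on the way to free energy and by -0.2 kcal/mol in the last step: together +3.0 kcal/mol, from +0.2 kcal/mol in electronic energy to +3.2 kcal/mol in free energy (low modes after Grimme, 1 M); a plus raises the first reaction's barrier against the second's. No other step moves the gap as far as zero-point energy does; in 74 of every 100 pairs of this kind (a hydrogen at the changing bonds in one reaction alone; both from one molecule to one) drawn as this one is, computed alike, in which one step leads at all, the same step leads. Adding zero-point energy moves the second reaction's barrier by -6.5 and the first reaction's by -4.0 kcal/mol: the second reaction's step is the lower by 2.5 kcal/mol.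

C3-H3 sits at the methylene carbon of the second reaction's reactant, the carbon that carries the hydroxyl group and stands next to N10. In the computed structures, the first reaction has eleven modes above 2,500 cm-1 in the reactant and eleven at the saddle point; the second has nine and eight; in both the first count equals the number of bonds to hydrogen atoms; C3-H3, the one bond to hydrogen that breaks in the second reaction, stands beside one such mode that is missing at its saddle point; the first reaction has no bond to hydrogen that breaks and keeps every such mode. Sorted into the stretches of the bonds to hydrogen and everything else, the first reaction's zero-point step has +0.1 from the modes above 2,500 cm-1 and -4.1 kcal/mol from all other modes together, the second's -4.7 and -1.8 kcal/mol: the part of the modes above 2,500 cm-1 is the lower in the second reaction, by 4.8 kcal/mol. For these two rearrangements, as in 79 of 100 pairs of this kind, the reaction with a hydrogen among the atoms whose bonds form or break has the lower zero-point step; this share is counted over all pairs of the kind, and asks only which zero-point step is the lower. The modes above 2,500 cm-1 are the stretches of the bonds to hydrogen; in the second reaction the hydrogen whose bond breaks has no such stretch at the saddle point, and that stretch's zero-point energy comes off the barrier; of the 4.8 kcal/mol that the modes above 2,500 cm-1 put between the two zero-point steps, all other modes together take back 2.3 kcal/mol.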